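`c1ccc(/[CH:6]=[CH:4]/[CH2:3][B:7]2OCCO2)nc1>>c1ccc([C@@H:6]([CH:4]=[CH2:3])[B:7]2OCCO2)nc1`

`Brc1ccc(/[CH:6]=[CH:4]/[CH2:3][B:7]2OCCO2)cc1>>Brc1ccc([C@H:6]([CH:4]=[CH2:3])[B:7]2OCCO2)cc1`

Each of the two reactions drawn here, read from left to right, is a 1,3-borotropic shift of an allylboron compound.

Both molecules, the 2-pyridyl member and the 4-bromophenyl member, share one frame: a chain of three carbons, C3, C4 and C6, with the boron atom B7 bound to the methylene carbon C3. C4 and C6 are joined by a double bond, and each of them carries one hydrogen. In both molecules the boron belongs to a five-membered ring, completed by two oxygen atoms and the two carbons that link them. No bond of that ring forms or breaks in either reaction.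

The change in bonds is the same for both members: B7-C6 forms and B7-C3 breaks. In the drawn products, C4-C6 drops to a single bond and C3-C4 rises to a double bond.

The one group that differs is the ring on C6, and it stands directly on the atom at which the new bond to boron forms. In the 2-pyridyl member, C6 carries a pyridine ring, joined through the carbon next to the ring nitrogen. In the 4-bromophenyl member, C6 carries a benzene ring with bromine on the carbon opposite the point of attachment.

Each product is again an allylboron compound. C6 bears B7, the ring group, one hydrogen and C4, and C3 is now a terminal methylene carbon, double-bonded to C4. C6 is a stereocentre, drawn with one configuration in each product.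

The two barriers have the same kind of zero: the reactant at its lowest located minimum; the kind of energy and the level stay the same throughout: electronic energy, at B3LYP-D3(BJ)/def2-SVP; a gap is called only where it is larger than 1.0 kcal/mol; each structure is the one optimised in the gas phase, with the solvent model added by a single-point calculation.

The 2-pyridyl member's barrier stands at 40.6 kcal/mol and the 4-bromophenyl member's at 42.0 kcal/mol in the gas phase: the 2-pyridyl member has the lower barrier, by 1.4 kcal/mol.

In a conductor-like polarizable continuum model of acetonitrile the calculation gives 40.8 kcal/mol for the 2-pyridyl member and 42.1 kcal/mol for the 4-bromophenyl member: the two lie 1.3 kcal/mol apart, and the 2-pyridyl member has the lower barrier.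

Going from the gas phase to the conductor-like model of acetonitrile, the barrier of the 2-pyridyl member moves by +0.2 kcal/mol, that of the 4-bromophenyl member by +0.1 kcal/mol; the gap, the 4-bromophenyl member's barrier less the 2-pyridyl member's, goes from +1.4 kcal/mol to +1.3 kcal/mol: a move of 0.1 kcal/mol.

Among 90 counted pairs that 91 reactions of the class form, a single barrier moves by a median of 0.5 kcal/mol, the gap of a pair by a median of 0.2 kcal/mol, signs left aside; eight of ten gaps stay within 0.4 kcal/mol; of the 56 pairs whose gap is called in the gas phase, the order in the conductor-like model of acetonitrile is the same in 54, the reverse in none and too close to call in 2; this pair is one of those counted.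

Turning to a further pair of the class, the gap in the conductor-like model of acetonitrile is estimated as the gap in the gas phase, plus or minus 0.4 kcal/mol in eight cases of ten; a single barrier is another matter: its median move, 0.5 kcal/mol, is at least twice the gap's, 0.2 kcal/mol; these numbers are on the change of medium alone, not on how true the continuum model is.

This pair's gap moves by 0.1 kcal/mol, within the allowance of 0.4 kcal/mol; and the order stands: the lower barrier is the 2-pyridyl member's in the gas phase and in the conductor-like model of acetonitrile.

How often such an estimate holds was counted on some computed cases of the class; for further cases it may hold less often.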